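Two sigma bonds trade places in `C/[CH:9]=[CH:6]/[CH2:7][CH2:3]/[CH:1]=[CH:5]/C=O`. C9-C5 forms, and C7-C3 breaks. Beside them, C6-C7 rises to a double bond, and so does C3-C1. C9-C6 drops to a single bond, and C1-C5 does likewise. The outcome is `C[C@H:9]([CH:6]=[CH2:7])[C@H:5](C=O)[CH:1]=[CH2:3]`, in which C5 carries the aldehyde group and C9 the methyl group.

What does the saddle point look like? The reacting atoms C9, C6, C7, C3, C1 and C5 form a ring of six atoms there, a chair, with the aldehyde's carbonyl group s-trans to the C1-C5 bond. This geometry and the minima on both sides were optimised at B3LYP-D3(BJ)/def2-SVP. Every other level named below is a single point on those structures.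

How high is the barrier at the geometry's own level, and where does the product lie? A convention comes before any energy: unless something else is named, an energy here is an electronic energy at B3LYP-D3(BJ)/def2-SVP in the gas phase, and a barrier is counted from the reactant at its lowest located minimum. The optimised structures lead to a barrier in electronic energy above the reactant at its lowest located minimum at B3LYP-D3(BJ)/def2-SVP in the gas phase that comes to 32.7 kcal/mol. For the two sides the computed result is an 8.7 kcal/mol reaction energy in electronic energy between the separate, relaxed molecules of the two sides at B3LYP-D3(BJ)/def2-SVP in the gas phase.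

What happens when the same functional is paired with the other double-zeta basis set? On this point, set against B3LYP-D3(BJ)/def2-SVP, B3LYP-D3(BJ)/6-31G(d)//B3LYP-D3(BJ)/def2-SVP moves the barrier, counted from the reactant at its lowest located minimum, by 0.0 kcal/mol, which counts as about the same, both in electronic energy in the gas phase. Between reactant and product the single points leave a 9.4 kcal/mol reaction energy in electronic energy between the separate, relaxed molecules of the two sides at B3LYP-D3(BJ)/6-31G(d)//B3LYP-D3(BJ)/def2-SVP in the gas phase.

What does the second hybrid say, with the basis set of the geometry kept? Here, set against B3LYP-D3(BJ)/def2-SVP, PBE0-D3(BJ)/def2-SVP//B3LYP-D3(BJ)/def2-SVP raises the barrier, counted from the reactant at its lowest located minimum, by 3.2 kcal/mol, both in electronic energy in the gas phase. Its answer for the two sides is a 9.0 kcal/mol reaction energy in electronic energy between the separate, relaxed molecules of the two sides at PBE0-D3(BJ)/def2-SVP//B3LYP-D3(BJ)/def2-SVP in the gas phase.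

Three range-separated levels remain. Which shift belongs to each? For one of the two that share a functional, set against B3LYP-D3(BJ)/def2-SVP, ωB97X-D/6-311+G(d,p)//B3LYP-D3(BJ)/def2-SVP raises the barrier, counted from the reactant at its lowest located minimum, by 7.4 kcal/mol, both in electronic energy in the gas phase. For its partner, set against B3LYP-D3(BJ)/def2-SVP, ωB97X-D/def2-TZVP//B3LYP-D3(BJ)/def2-SVP raises the barrier, counted from the reactant at its lowest located minimum, by 7.9 kcal/mol, both in electronic energy in the gas phase. For the remaining level, set against B3LYP-D3(BJ)/def2-SVP, ωB97M-V/def2-TZVP//B3LYP-D3(BJ)/def2-SVP raises the barrier, counted from the reactant at its lowest located minimum, by 6.8 kcal/mol, both in electronic energy in the gas phase.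

How do all six barriers stand side by side? In the calculation, the barrier in electronic energy above the reactant at its lowest located minimum in the gas phase, always with the saddle point and the minima on both sides as optimised at B3LYP-D3(BJ)/def2-SVP, comes to 32.7 kcal/mol at B3LYP-D3(BJ)/def2-SVP, 32.6 kcal/mol at B3LYP-D3(BJ)/6-31G(d), 35.9 kcal/mol at PBE0-D3(BJ)/def2-SVP, 39.4 kcal/mol at ωB97M-V/def2-TZVP, 40.1 kcal/mol at ωB97X-D/6-311+G(d,p) and 40.6 kcal/mol at ωB97X-D/def2-TZVP.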